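`COC(OC)c1cc[c:8](-[c:1]2[n:5][o:3][c:6](=O)[o:7]2)cn1`

C1 bears the pyridine ring through C8 and sits between N5 and O7 in a five-membered ring. O3 stands on N5, and C6 links O3 to O7 and carries a carbonyl oxygen. The pyridine ring also bears, next to its nitrogen, a carbon with two methoxy groups.

What happens to these atoms? The step as drawn is `COC(OC)c1cc[c:8](-[c:1]2[n:5][o:3][c:6](=O)[o:7]2)cn1>>COC(OC)c1cc[c:8]([N:5]=[C:1]=[O:7])cn1.O=[C:6]=[O:3]`. As drawn, from left to right, this step is a loss of carbon dioxide from a dioxazolone to an isocyanate (the Lossen type). C8-N5 forms, while C8-C1, N5-O3 and C6-O7 break.

What should the barrier be like? The forecaster reasoned that stretching the weak N5-O3 bond would set the barrier. It reasoned that the shift of the pyridine ring from C1 to N5 would run in concert with a fragmentation that releases much energy, and that this should keep the barrier down. It expected an early transition state.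

And the energy of the whole step? The forecaster reasoned that forming carbon dioxide and the isocyanate would replace weak single bonds of the ring with strong double bonds. It expected the step to run strongly downhill.

How high is the saddle point? What follows is electronic energy at ωB97M-V/def2-TZVP on geometries from B3LYP-D3(BJ)/def2-SVP in the gas phase wherever nothing else is named, with each barrier counted from the reactant at its lowest located minimum. For this step the calculation finds a barrier of 44.2 kcal/mol in electronic energy above the reactant at its lowest located minimum at ωB97M-V/def2-TZVP//B3LYP-D3(BJ)/def2-SVP in the gas phase. The blind forecast of 33.0 kcal/mol for the barrier in electronic energy above the reactant at its lowest located minimum at ωB97M-V/def2-TZVP//B3LYP-D3(BJ)/def2-SVP in the gas phase lies 11.2 kcal/mol under the calculated value.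

Which barrier belongs to which kind of energy? Zero-point energy is the vibrational energy that a molecule keeps even at absolute zero. With that term included, the step has a barrier of 41.0 kcal/mol in electronic energy with zero-point energy above the reactant at its lowest located minimum at ωB97M-V/def2-TZVP//B3LYP-D3(BJ)/def2-SVP in the gas phase. Going from electronic energy to electronic energy with zero-point energy at B3LYP-D3(BJ)/def2-SVP in the gas phase lowers the barrier, counted from the reactant at its lowest located minimum, by 3.2 kcal/mol. Enthalpy gives a barrier of 41.7 kcal/mol in enthalpy above the reactant at its lowest located minimum at ωB97M-V/def2-TZVP//B3LYP-D3(BJ)/def2-SVP in the gas phase. The free energy shows a barrier of 39.7 kcal/mol in free energy (harmonic, 1 atm) above the reactant at its lowest located minimum at ωB97M-V/def2-TZVP//B3LYP-D3(BJ)/def2-SVP in the gas phase. Going from electronic energy to free energy (harmonic, 1 atm) at B3LYP-D3(BJ)/def2-SVP in the gas phase lowers the barrier, counted from the reactant at its lowest located minimum, by 4.5 kcal/mol. Treating the low modes apart gives a barrier of 40.2 kcal/mol in free energy (low modes after Grimme, 1 atm) above the reactant at its lowest located minimum at ωB97M-V/def2-TZVP//B3LYP-D3(BJ)/def2-SVP in the gas phase. A change of standard state gives a barrier of 39.7 kcal/mol in free energy (harmonic, 1 M) above the reactant at its lowest located minimum at ωB97M-V/def2-TZVP//B3LYP-D3(BJ)/def2-SVP in the gas phase. The low-mode treatment in that state gives a barrier of 40.2 kcal/mol in free energy (low modes after Grimme, 1 M) above the reactant at its lowest located minimum at ωB97M-V/def2-TZVP//B3LYP-D3(BJ)/def2-SVP in the gas phase.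

From where is the climb counted? The minimum at the reactant end of the path is a starting point of its own. Counted from there, the step has a barrier of 44.5 kcal/mol in electronic energy above the minimum at the reactant end of the path at ωB97M-V/def2-TZVP//B3LYP-D3(BJ)/def2-SVP in the gas phase.

Where does the step lead? The step has a reaction energy in electronic energy between the separate, relaxed molecules of the two sides at ωB97M-V/def2-TZVP//B3LYP-D3(BJ)/def2-SVP in the gas phase that comes to -38.7 kcal/mol. The blind forecast of -62.0 kcal/mol for the reaction energy in electronic energy between the separate, relaxed molecules of the two sides at ωB97M-V/def2-TZVP//B3LYP-D3(BJ)/def2-SVP in the gas phase lies 23.3 kcal/mol under the calculated value. The path has a reaction energy in electronic energy between the minima at the two ends of the path at ωB97M-V/def2-TZVP//B3LYP-D3(BJ)/def2-SVP in the gas phase that comes to -41.0 kcal/mol. The same path shows a reaction energy in electronic energy between the minima at the two ends of the path at B3LYP-D3(BJ)/def2-SVP in the gas phase that comes to -46.5 kcal/mol.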